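What sits on and next to the reacting atoms can be read from the structures as drawn: `C=C[C:9]#[N+:5][O-:7].CO[C:4]1=[CH:8]CCC1=O>>C=C[C:9]1=[N:5][O:7][C@@H:8]2CCC(=O)[C@:4]12OC`. As drawn, from left to right, this step is a 1,3-dipolar cycloaddition of a nitrile oxide to an alkene.

What does the nitrile oxide `C=C[C:9]#[N+:5][O-:7]` bring? Its reacting chain is C9, N5 and O7. C9 bears a vinyl group and is joined to N5 by a triple bond. N5 carries a formal positive charge and O7 a formal negative charge, and O7 is bonded to N5 alone.

What does the alkene `CO[C:4]1=[CH:8]CCC1=O` bring? Its double bond is C4-C8, inside a five-membered ring of carbon atoms. C4 bears a methoxy group and has the ketone carbonyl carbon of the ring as its neighbour. C8 bears one hydrogen and has a methylene group as its neighbour. A second methylene group completes the ring between that one and the carbonyl carbon.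

Which atom meets which? C9-C4 forms and O7-C8 forms, and these are the two new bonds. The carbon with the vinyl group thus bonds to the carbon with the methoxy group, and the oxygen bonds to the carbon with the hydrogen.

What happens to the multiple bonds? C4-C8 drops to a single bond. C9-N5, a triple bond in the nitrile oxide, is a double bond in the product. The formal charges on N5 and O7 are gone. At the saddle point the reacting atoms form a ring of five atoms.

What is new in the product `C=C[C:9]1=[N:5][O:7][C@@H:8]2CCC(=O)[C@:4]12OC`? It has a new five-membered ring of C9, N5, O7, C8 and C4, fused to the carbocycle along C4-C8. C4 now bears the methoxy group and C9, and C8 bears O7 and its hydrogen. C4 and C8 are drawn as stereocentres.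

B3LYP-D3(BJ)/def2-SVP for energies, geometries and harmonic frequencies alike, ideal gases at 298.15 K and 1 atm each; in this class two molecules meet at the saddle point, and barriers count from the separated molecules. From electronic to Gibbs free energy a barrier adds three changes: zero-point energy, thermal enthalpy, and entropy times minus the temperature. A correction of +13.8 kcal/mol leads from 10.0 kcal/mol in electronic energy to 23.8 kcal/mol in free energy. The entropy term alone comes to +13.6 kcal/mol: at the saddle point two molecules move as one unit, and free motion has turned into vibration. In the 1,460 reactions counted for this class the median correction is +13.2 kcal/mol, four in five from +11.6 kcal/mol to +14.5 kcal/mol; here it lies inside that range. What to try on a further reaction of the class: add 13.2 kcal/mol, allow a margin of 1.6 kcal/mol; at least four cases in five stayed inside that. Here: 23.2 kcal/mol by the sum, 23.8 kcal/mol by the calculation: 0.6 kcal/mol apart, inside the margin.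

How often such an estimate holds was counted on some computed cases of the class; for further cases it may hold less often.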